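`O=[S:9]1(=O)[CH2:4][C:6](c2ccccc2F)=[C:3](C(F)(F)F)[CH2:8]1`

A fluorophenyl group stands on C6 and a trifluoromethyl group on C3, the two carbons of the ring double bond, and two oxygens stand on S9, in the reactant of `O=[S:9]1(=O)[CH2:4][C:6](c2ccccc2F)=[C:3](C(F)(F)F)[CH2:8]1>>O=[S:9]=O.Fc1ccccc1[C:6](=[CH2:4])[C:3](C(F)(F)F)=[CH2:8]`. The step drawn here, read from left to right, is a cheletropic loss of sulfur dioxide from a 3-sulfolene to a diene.

What does the ring hold? The reactant `O=[S:9]1(=O)[CH2:4][C:6](c2ccccc2F)=[C:3](C(F)(F)F)[CH2:8]1` is a five-membered ring. S9 is bonded to the methylene carbons C4 and C8; C4 is bonded to C6, C8 to C3, and C6 to C3 by the double bond. The fluorine of the aryl group stands on the ring carbon adjacent to the one bonded to C6. C4 and C8 carry two hydrogens each and no other group.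

Are the two carbons that hold the sulfur alike? As drawn, they differ in their neighbours: C4 is attached to the carbon with the fluorophenyl group, C8 to the carbon with the trifluoromethyl group.

Which bonds to the sulfur change? C4-S9 breaks and C8-S9 breaks. S9 then has no bond to carbon and departs with its two oxygens as sulfur dioxide, `O=S=O`.

What becomes of the four carbons? They stay in one chain, in the sequence C4, C6, C3, C8, and no new bond joins atoms that were apart. C4-C6 rises to a double bond, C3-C8 rises to a double bond, and C6-C3 drops to a single bond.

What does the product look like? The diene `[CH2:4]=[C:6]([C:3](=[CH2:8])C(F)(F)F)c1ccccc1F` is open-chain, with C4 and C8 as its methylene ends, the fluorophenyl group on C6 and the trifluoromethyl group on C3.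

Geometries from B3LYP-D3(BJ)/def2-SVP; on them electronic energies in the gas phase, barriers from the reactant at its lowest located minimum. The barrier of this step: 21.1 kcal/mol at B3LYP-D3(BJ)/def2-SVP; 27.2 kcal/mol at B3LYP-D3(BJ)/def2-TZVP; the move, +6.1 kcal/mol. The 477 steps of its class computed alike show +5.2 kcal/mol in the median for that change, eight of ten between +3.7 kcal/mol and +6.3 kcal/mol: this step lies inside that span. Add the class's median to a barrier at B3LYP-D3(BJ)/def2-SVP: in eight of ten or more of these steps the sum lay within 1.5 kcal/mol of the barrier at B3LYP-D3(BJ)/def2-TZVP; on a next step of the class allow for as much. On this step itself 21.1 kcal/mol with the median added gives 26.3 kcal/mol, 0.9 kcal/mol from the 27.2 kcal/mol at B3LYP-D3(BJ)/def2-TZVP: within that allowance. This step's barrier is better taken from ωB97M-V/def2-TZVP, which on the same geometries gives 34.8 kcal/mol.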